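You are looking at what the forecaster had: the drawn structures, the bonds that change, the level and the medium. What it lacked was any number from the calculation. Here is the step as drawn: `CN(C)[C:4]([O:5][CH2:1][C:9](C1CC1)=[CH2:2])=[S:6]>>CN(C)[C:4](=[O:5])[S:6][CH2:2][C:9](C1CC1)=[CH2:1]`.

As drawn, from left to right, this step is a concerted [3,3] rearrangement of an O-allylic thiono compound to the S-allylic thiolo compound.

Read the labels with care. C4 carries the dimethylamino group, a double bond to S6 and a single bond to O5. O5 links C4 to C1, C1 is joined to C9, and C9 carries the cyclopropyl group and a double bond to C2. S6-C2 is the new bond, and O5-C1 breaks. C4-O5 rises to a double bond, S6-C4 drops to a single bond, C1-C9 rises to a double bond, and C9-C2 drops to a single bond.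

What can you reason from that alone? The forecaster reasoned that the product should be strongly favoured, because a carbon-oxygen double bond and a carbon-sulfur single bond would beat a carbon-sulfur double bond and a carbon-oxygen single bond. That downhill character should place the transition state early, with the breaking bond only moderately stretched and the forming bond still long. To the forecaster, a large and polarizable sulfur should give a forming bond considerably longer than a finished one. The forecaster thought that the cyclopropyl group on C9 should stabilize developing positive charge and so should lower the barrier somewhat, but that premise is probably mistaken: C9 is the middle carbon of the allyl unit, and such charge gathers mainly on the ends. The forecaster guessed a value for the barrier and a length for each of the two bonds.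

Now the calculation. On the sulfur side the optimised structures give S6-C2 measuring 1.85 Å at the product end of the path. Next comes S6-C2 measuring 2.61 Å at the transition state; the forecast of 2.60 Å for S6-C2 came out 0.01 Å too short, which counts as a hit.

And the oxygen side? The path opens with O5-C1 measuring 1.43 Å at the reactant end of the path. Then there is O5-C1 measuring 1.92 Å at the transition state. The forecast of 2.10 Å for O5-C1 came out 0.18 Å too long.

How far have the bonds come? The charges are IAO charges and the bond orders are of Wiberg's kind, in the IAO basis, at B3LYP-D3(BJ)/def2-SVP. S6-C2 has made 30% of its change in bond order at the transition state, and O5-C1 has made 54% of its change in bond order. On average the two forming and breaking bonds stand at 42% of their change in bond order. The blind forecast that the transition state would be early does not hold: the transition state is central.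

What else can you read at the saddle point? Along the path O5-C1 changes before S6-C2. The reacting atoms form a ring of six atoms, a chair, and the path runs in one stage. Around that ring stand a bond order of 1.34 for C4-O5 at the transition state and a bond order of 1.28 for S6-C4. Beside them come a bond order of 1.33 for C1-C9 and a bond order of 1.54 for C9-C2. The saddle point has a single imaginary frequency of 385i cm-1. O5-C1 makes up 75% of the stretching of the two forming and breaking bonds in the imaginary mode.

How high does the climb go? Barriers are counted from the minimum at the reactant end of the path; unless something else is named they are given in free energy (harmonic, 1 atm), in the gas phase, at PBE0-D3(BJ)/def2-TZVP//B3LYP-D3(BJ)/def2-SVP. The step comes with a reaction energy in free energy (harmonic, 1 atm) between the minima at the two ends of the path at PBE0-D3(BJ)/def2-TZVP//B3LYP-D3(BJ)/def2-SVP in the gas phase that comes to -6.2 kcal/mol. And the surroundings? Going from the gas phase to the SMD (solvation model based on density) continuum model of acetonitrile at B3LYP-D3(BJ)/def2-SVP, in electronic energy, moves the barrier, counted from the reactant at its lowest located minimum, by 0.2 kcal/mol, which counts as about the same.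

Now the climb itself. The barrier in free energy (harmonic, 1 atm) above the minimum at the reactant end of the path in the gas phase, always with the saddle point and the minima on both sides as optimised at B3LYP-D3(BJ)/def2-SVP, comes to 26.2 kcal/mol at B3LYP-D3(BJ)/def2-SVP, 25.3 kcal/mol at B3LYP-D3(BJ)/6-31G(d), 33.2 kcal/mol at M06-2X/def2-TZVP, 33.1 kcal/mol at ωB97X-D/def2-SVP and 28.4 kcal/mol at PBE0-D3(BJ)/def2-TZVP. The blind forecast of 26.0 kcal/mol for the barrier in free energy (harmonic, 1 atm) above the minimum at the reactant end of the path at PBE0-D3(BJ)/def2-TZVP//B3LYP-D3(BJ)/def2-SVP in the gas phase came out 2.4 kcal/mol too low.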